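Start with what you can see. In `c1coc(C[C:7]#[CH:9])n1` the triple bond C7-C9 has a hydrogen on C9 and a methylene group on C7, and that methylene joins the carbon between the oxygen and the nitrogen of a five-membered ring. The other partner, `[N-:8]=[N+:5]=[O:2]`, is a chain of three atoms: O2 at one end, N5 in the middle and N8 at the other end, with a formal positive charge on N5 and a formal negative charge on N8.

Bring the two together and you have `[N-:8]=[N+:5]=[O:2].c1coc(C[C:7]#[CH:9])n1>>c1coc(C[c:7]2[o:2][n:5][n:8][cH:9]2)n1`. Two bonds form, O2-C7 and N8-C9, and a new five-membered ring closes. As drawn, from left to right, this step is a 1,3-dipolar cycloaddition of nitrous oxide to an alkyne.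

What should you make of this from the structures alone? The forecaster reasoned that nitrous oxide was a poor dipole. It reasoned that the oxygen end would resist forming a new sigma bond. The forecaster thought that the methylene spacer would insulate the triple bond from the ring. It mistakenly took a new carbon-oxygen bond to be weaker than a carbon-nitrogen bond, though as single bonds carbon-oxygen is usually the stronger. The forecaster judged that trading two pi bonds for two sigma bonds would release energy. It expected the weak nitrogen-oxygen single bond of the new ring to keep that gain in check.

So how high is the climb? The setting, unless another is named: electronic energy, ωB97M-V/def2-TZVP//B3LYP-D3(BJ)/def2-SVP, the gas phase, with a barrier measured from the separated molecules. In that setting the calculation arrives at a barrier that comes to 27.9 kcal/mol above the separated molecules, in electronic energy at ωB97M-V/def2-TZVP//B3LYP-D3(BJ)/def2-SVP in the gas phase. On the barrier, the blind forecast of 30.0 kcal/mol for the barrier in electronic energy above the separated molecules at ωB97M-V/def2-TZVP//B3LYP-D3(BJ)/def2-SVP in the gas phase turned out 2.1 kcal/mol too high.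

Is that the only number you can quote for this saddle point? Zero-point energy is the vibrational energy that a molecule retains even in its lowest vibrational state. With that term included, you have a barrier that comes to 28.5 kcal/mol above the separated molecules, in electronic energy with zero-point energy at ωB97M-V/def2-TZVP//B3LYP-D3(BJ)/def2-SVP in the gas phase. Enthalpy is next, with a barrier that comes to 27.9 kcal/mol above the separated molecules, in enthalpy at ωB97M-V/def2-TZVP//B3LYP-D3(BJ)/def2-SVP in the gas phase.

And free energy? Here you meet a barrier that comes to 38.7 kcal/mol above the separated molecules, in free energy (harmonic, 1 atm) at ωB97M-V/def2-TZVP//B3LYP-D3(BJ)/def2-SVP in the gas phase. Treat the low modes differently and you get a barrier that comes to 39.4 kcal/mol above the separated molecules, in free energy (low modes after Grimme, 1 atm) at ωB97M-V/def2-TZVP//B3LYP-D3(BJ)/def2-SVP in the gas phase. Now turn to the other standard state, which brings a barrier that comes to 36.8 kcal/mol above the separated molecules, in free energy (harmonic, 1 M) at ωB97M-V/def2-TZVP//B3LYP-D3(BJ)/def2-SVP in the gas phase. With both choices made, the figure is a barrier that comes to 37.5 kcal/mol above the separated molecules, in free energy (low modes after Grimme, 1 M) at ωB97M-V/def2-TZVP//B3LYP-D3(BJ)/def2-SVP in the gas phase.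

Now keep the geometries and swap the level of theory. On the geometries optimised at B3LYP-D3(BJ)/def2-SVP, the saddle point's and those of the minima on both sides, the barrier in electronic energy above the separated molecules in the gas phase comes to 22.5 kcal/mol at B3LYP-D3(BJ)/def2-SVP, 24.1 kcal/mol at B3LYP/6-31G(d), 25.6 kcal/mol at B3LYP-D3(BJ)/def2-TZVP and 27.9 kcal/mol at ωB97M-V/def2-TZVP. Take the shifts one at a time: in electronic energy in the gas phase, the change from B3LYP-D3(BJ)/def2-SVP to B3LYP/6-31G(d)//B3LYP-D3(BJ)/def2-SVP raises the barrier, counted from the separated molecules, by 1.6 kcal/mol. Next, in electronic energy in the gas phase, the change from B3LYP-D3(BJ)/def2-SVP to B3LYP-D3(BJ)/def2-TZVP//B3LYP-D3(BJ)/def2-SVP raises the barrier, counted from the separated molecules, by 3.1 kcal/mol.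

Where does the step lead? The path ends with a reaction energy of -44.1 kcal/mol between the minima at the two ends of the path, in electronic energy at ωB97M-V/def2-TZVP//B3LYP-D3(BJ)/def2-SVP in the gas phase. The geometry's own level has a reaction energy of -42.6 kcal/mol between the minima at the two ends of the path, in electronic energy at B3LYP-D3(BJ)/def2-SVP in the gas phase. The calculation also holds a reaction energy of -47.3 kcal/mol between the separate, relaxed molecules of the two sides, in electronic energy at ωB97M-V/def2-TZVP//B3LYP-D3(BJ)/def2-SVP in the gas phase. The blind forecast of -35.0 kcal/mol for the reaction energy in electronic energy between the separate, relaxed molecules of the two sides at ωB97M-V/def2-TZVP//B3LYP-D3(BJ)/def2-SVP in the gas phase turned out 12.3 kcal/mol too high.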